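Let us put the reaction on the board: `Cl/[CH:3]=[CH:6]/[CH:7]=[CH2:1].N#Cc1cccc([CH:5]=[O:4])c1>>N#Cc1cccc([C@@H:5]2[C@H:3](Cl)[CH:6]=[CH:7][CH2:1][O:4]2)c1`. We start with what sits where. C3 carries the chlorine and is one end of the diene; C1, at the other end, is a plain methylene end. In the other molecule, C5 is the aldehyde carbon, bonded to O4 and to a benzene ring with a cyano group meta to it. Two new bonds are drawn: C3-C5 forms, and C1-O4 forms.

The step drawn here, read from left to right, is a hetero-Diels-Alder reaction of a diene with a heterodienophile.

In the drawing, C5-O4 drops to a single bond, C3-C6 drops to a single bond, C7-C1 drops to a single bond, and C6-C7 rises to a double bond. The product has a six-membered ring of O4, C1, C7, C6, C3 and C5, with the chlorine on C3 and the aryl group on C5.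

The saddle point and the minima on both sides were optimised at B3LYP-D3(BJ)/def2-SVP in the gas phase. At the saddle point the reacting atoms form a ring of six atoms, and the shape is endo. Every other level is a single point on those structures. So we have open questions on the board. How high is the barrier at each level? What is the reaction energy at each? How far apart do the levels put these numbers?

For the numbers that we write down, unless something else is named, barriers are counted from the separated molecules and given in electronic energy, in the gas phase, at B3LYP-D3(BJ)/def2-SVP. Our starting number is a barrier that comes to 17.7 kcal/mol in electronic energy above the separated molecules at B3LYP-D3(BJ)/def2-SVP in the gas phase. The first single point yields a barrier that comes to 28.7 kcal/mol in electronic energy above the separated molecules at B3LYP/def2-SVP//B3LYP-D3(BJ)/def2-SVP in the gas phase. The second single point yields a barrier that comes to 21.7 kcal/mol in electronic energy above the separated molecules at ωB97X-D/def2-SVP//B3LYP-D3(BJ)/def2-SVP in the gas phase.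

Now the reaction energies, in the same order of levels. The geometry's own level has a reaction energy of -23.3 kcal/mol in electronic energy between the separate, relaxed molecules of the two sides at B3LYP-D3(BJ)/def2-SVP in the gas phase. Beside it we write a reaction energy of -14.7 kcal/mol in electronic energy between the separate, relaxed molecules of the two sides at B3LYP/def2-SVP//B3LYP-D3(BJ)/def2-SVP in the gas phase. Then comes a reaction energy of -28.4 kcal/mol in electronic energy between the separate, relaxed molecules of the two sides at ωB97X-D/def2-SVP//B3LYP-D3(BJ)/def2-SVP in the gas phase.

Let us turn to the shifts against the geometry's own level. At B3LYP-D3(BJ)/def2-SVP, in electronic energy, the D3(BJ) dispersion term lowers the barrier, counted from the separated molecules, by 11.0 kcal/mol. That leaves the second single point. Set against B3LYP-D3(BJ)/def2-SVP, ωB97X-D/def2-SVP//B3LYP-D3(BJ)/def2-SVP raises the barrier, counted from the separated molecules, by 4.0 kcal/mol; both barriers are in electronic energy in the gas phase.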